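Which bonds have to be made and broken between the labelled atoms of `O=[C:7]=[CH:8]C(F)(F)F.C[C:6](F)=[C:1]=O>>C[C@@:6]1(F)[C:7](=O)[C@H:8](C(F)(F)F)[C:1]1=O`?

The step drawn here, read from left to right, is a [2+2] cycloaddition of two ketenes to a cyclobutane-1,3-dione.

C8-C1 and C7-C6 are the bonds that form. The C8-C7 double bond drops to a single bond, and the C6-C1 double bond drops to a single bond.

What does each molecule bring to these bonds? The ketene `O=[C:7]=[CH:8]C(F)(F)F` has C7 as its central carbon, double-bonded to oxygen and to C8. Its end carbon C8 carries one hydrogen and the trifluoromethyl group. The ketene `C[C:6](F)=[C:1]=O` has C1 as its central carbon, double-bonded to oxygen and to C6. Its end carbon C6 carries a methyl group and a fluorine atom. Each new bond joins the end carbon of one ketene to the central carbon of the other.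

What is new in the product `C[C@@:6]1(F)[C:7](=O)[C@H:8](C(F)(F)F)[C:1]1=O`? It has a four-membered ring of C1, C6, C7 and C8. C1 and C7 are now ring carbonyl carbons, and C6 and C8 are stereocentres with four single bonds each.

Counted from the separated molecules: electronic energies, gas phase, geometries from B3LYP-D3(BJ)/def2-SVP throughout. At M06-2X/def2-TZVP this step's barrier is 16.5 kcal/mol, at ωB97M-V/def2-TZVP 15.7 kcal/mol: a move by -0.8 kcal/mol. The class's own record, 50 steps computed alike: a median move of -0.5 kcal/mol, eight of ten from -1.4 kcal/mol to +0.1 kcal/mol: this step lies inside that span. In the median the class hardly moves, by -0.5 kcal/mol: what matters is the allowance; take the barrier at M06-2X/def2-TZVP of a next step computed alike and add the median of its class; the barrier at ωB97M-V/def2-TZVP should lie within 0.9 kcal/mol of that: the sum lay that near in eight of ten or more of the steps counted. This step's own barriers, 16.5 kcal/mol at M06-2X/def2-TZVP and 15.7 kcal/mol at ωB97M-V/def2-TZVP, differ by 0.8 kcal/mol; the class's median added gives a sum of 16.0 kcal/mol, 0.3 kcal/mol away: within the allowance. This step is one of the 50 steps counted.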